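The reactant `COC(OC)[c:2]1[n:1][n:7](C2CC2)[c:9](=O)[o:8]1` is a five-membered ring. C2 carries the dimethoxymethyl group, a carbon with two methoxy groups and one hydrogen. N7 carries the cyclopropyl group, and N1 stands between C2 and N7 with no substituent. C9 bears the carbonyl oxygen and is bonded to N7 and to O8, and O8 closes the ring back to C2. The step as drawn is `COC(OC)[c:2]1[n:1][n:7](C2CC2)[c:9](=O)[o:8]1>>COC(OC)[C:2]#[N+:1][N-:7]C1CC1.O=[C:9]=[O:8]`. As drawn, from left to right, this step is a loss of carbon dioxide from a 1,3,4-oxadiazol-2(3H)-one to a nitrile imine. Two bonds break, C2-O8 and N7-C9, and the ring opens. C9 leaves with O8 and the carbonyl oxygen as `O=[C:9]=[O:8]`, in which C9-O8 rises to a double bond. The other fragment is the open chain `COC([C:2]#[N+:1][N-:7]C1CC1)OC`. The dimethoxymethyl group stays on C2 and the cyclopropyl group stays on N7. This chain is drawn with a triple bond between C2 and N1, a positive formal charge on N1 and a negative formal charge on N7.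

The saddle point and the minima on both sides were optimised at B3LYP-D3(BJ)/def2-SVP in the gas phase. Every other level is a single point on those geometries. How high is the barrier of this step at each level? What does each change of level do to it? How much energy lies between the two sides?

Throughout, energies are given in electronic energy at B3LYP-D3(BJ)/def2-SVP in the gas phase and a barrier is counted from the reactant at its lowest located minimum, unless something else is named. The levels are taken by name, one family after another, and within the last family one basis set after another. Within the family of the geometry's own level, in electronic energy in the gas phase, the change from B3LYP-D3(BJ)/def2-SVP to B3LYP/6-31G(d)//B3LYP-D3(BJ)/def2-SVP moves the barrier, counted from the reactant at its lowest located minimum, by 0.2 kcal/mol: the two values count as about the same (this shift includes the effect of dropping the dispersion correction). For the second family, in electronic energy in the gas phase, the change from B3LYP-D3(BJ)/def2-SVP to M06-2X/6-311+G(d,p)//B3LYP-D3(BJ)/def2-SVP raises the barrier, counted from the reactant at its lowest located minimum, by 5.2 kcal/mol. The third family opens with this entry: in electronic energy in the gas phase, the change from B3LYP-D3(BJ)/def2-SVP to ωB97X-D/def2-SVP//B3LYP-D3(BJ)/def2-SVP raises the barrier, counted from the reactant at its lowest located minimum, by 7.3 kcal/mol. With its next basis set, in electronic energy in the gas phase, the change from B3LYP-D3(BJ)/def2-SVP to ωB97X-D/6-311+G(d,p)//B3LYP-D3(BJ)/def2-SVP raises the barrier, counted from the reactant at its lowest located minimum, by 3.7 kcal/mol. With its last basis set, in electronic energy in the gas phase, the change from B3LYP-D3(BJ)/def2-SVP to ωB97X-D/def2-TZVP//B3LYP-D3(BJ)/def2-SVP raises the barrier, counted from the reactant at its lowest located minimum, by 5.2 kcal/mol.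

Now the barriers themselves, in the same order of levels. The step faces a barrier of 56.1 kcal/mol at B3LYP-D3(BJ)/def2-SVP in the gas phase, in electronic energy, above the reactant at its lowest located minimum. The single point in the same family carries a barrier of 56.3 kcal/mol at B3LYP/6-31G(d)//B3LYP-D3(BJ)/def2-SVP in the gas phase, in electronic energy, above the reactant at its lowest located minimum. The second family assigns a barrier of 61.3 kcal/mol at M06-2X/6-311+G(d,p)//B3LYP-D3(BJ)/def2-SVP in the gas phase, in electronic energy, above the reactant at its lowest located minimum. The third family opens with a barrier of 63.4 kcal/mol at ωB97X-D/def2-SVP//B3LYP-D3(BJ)/def2-SVP in the gas phase, in electronic energy, above the reactant at its lowest located minimum. Its next basis set carries a barrier of 59.8 kcal/mol at ωB97X-D/6-311+G(d,p)//B3LYP-D3(BJ)/def2-SVP in the gas phase, in electronic energy, above the reactant at its lowest located minimum. Its last basis set carries a barrier of 61.3 kcal/mol at ωB97X-D/def2-TZVP//B3LYP-D3(BJ)/def2-SVP in the gas phase, in electronic energy, above the reactant at its lowest located minimum.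

The two sides of the step remain, the ring on one side and the chain with carbon dioxide on the other. The geometry's own level assigns a 43.0 kcal/mol reaction energy at B3LYP-D3(BJ)/def2-SVP in the gas phase, in electronic energy, between the separate, relaxed molecules of the two sides. The single point in its family has a 39.7 kcal/mol reaction energy at B3LYP/6-31G(d)//B3LYP-D3(BJ)/def2-SVP in the gas phase, in electronic energy, between the separate, relaxed molecules of the two sides. The second family has a 45.2 kcal/mol reaction energy at M06-2X/6-311+G(d,p)//B3LYP-D3(BJ)/def2-SVP in the gas phase, in electronic energy, between the separate, relaxed molecules of the two sides. In the third family, the entries begin with a 50.0 kcal/mol reaction energy at ωB97X-D/def2-SVP//B3LYP-D3(BJ)/def2-SVP in the gas phase, in electronic energy, between the separate, relaxed molecules of the two sides. Next in that family stands a 43.5 kcal/mol reaction energy at ωB97X-D/6-311+G(d,p)//B3LYP-D3(BJ)/def2-SVP in the gas phase, in electronic energy, between the separate, relaxed molecules of the two sides. Its last basis set carries a 43.3 kcal/mol reaction energy at ωB97X-D/def2-TZVP//B3LYP-D3(BJ)/def2-SVP in the gas phase, in electronic energy, between the separate, relaxed molecules of the two sides.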